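`CC[C:9](=[CH2:7])[CH:8]=[O:5].C1C[CH:1]=[CH:2]O1`

Which quantity moves along with the barrier when I change the group on C9?

Let us start with that one position. C9 is the carbon of the aldehyde that stands between the methylene end C7 and the aldehyde carbon C8, and four groups are tried on it: ethyl in `[CH2:7]=[C:9]([CH:8]=[O:5])CC`, fluoro in `C=C(F)C=O`, bromo in `C=C(Br)C=O` and chloro in `C=C(Cl)C=O`. The other molecule stays the same throughout: the five-membered ring `[CH:1]1=[CH:2]OCC1`, with its double bond between C1 and C2. C2 is bonded to the ring oxygen, and C1 is bonded to a ring methylene carbon.

Every member does the same thing with these two molecules. Two new bonds form: C7-C1, between two carbons, and O5-C2, from the aldehyde oxygen to the ring carbon that already carries an oxygen. At the transition state the reacting atoms form a ring of six atoms: C7, C9, C8, O5, C2 and C1. The drawn product shows the rest of the change: C7-C9 drops to a single bond, C8-O5 drops to a single bond, C1-C2 drops to a single bond, and C9-C8 rises to a double bond. The product is a six-membered ring fused to the original five-membered ring, and C2 ends up bonded to two oxygens. O5 starts as the aldehyde oxygen and ends as a ring oxygen bonded to C2 and C8. C8 starts as the aldehyde carbon and ends as a carbon of the ring double bond, still bearing its hydrogen.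

Now look at where the varied group sits. C9 lies inside the ring of six atoms, yet neither new bond ends on it. C9 is directly bonded to C7, one end of C7-C1, and to C8, which carries O5, one end of O5-C2. In the drawn product the group stays on C9, on the new double bond. As drawn, the members fall into two sets. In the fluoro, bromo and chloro members a single halogen atom is bonded to C9. In the ethyl member C9 is bonded to a carbon, the start of a two-carbon chain.

That leaves several things open. How high is the climb to the transition state in each member? Does the energy of the whole reaction vary along with it? Which of the two new bonds has come further at the transition state, and how long is O5-C2 there?

A word on the energies: what follows is electronic energy at ωB97M-V/def2-TZVP on geometries from B3LYP-D3(BJ)/def2-SVP in the gas phase wherever nothing else is named, with each barrier counted from the separated molecules. The calculation places the four members in rising order of the barrier in electronic energy above the separated molecules at ωB97M-V/def2-TZVP//B3LYP-D3(BJ)/def2-SVP in the gas phase: the bromo member, 14.2 kcal/mol, and the chloro member, 14.6 kcal/mol, about the same; the fluoro member, 19.2 kcal/mol; the ethyl member, 21.2 kcal/mol. The series spans a range of 7.0 kcal/mol between the lowest and the highest value of the barrier in electronic energy above the separated molecules at ωB97M-V/def2-TZVP//B3LYP-D3(BJ)/def2-SVP in the gas phase in the series.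

Now take one quantity at a time, beginning with the energy of the overall reaction. In the calculation the members stand in rising order of the reaction energy in electronic energy between the separate, relaxed molecules of the two sides at ωB97M-V/def2-TZVP//B3LYP-D3(BJ)/def2-SVP in the gas phase: the bromo member, -36.1 kcal/mol, and the chloro member, -36.1 kcal/mol, about the same; the fluoro member, -33.7 kcal/mol, and the ethyl member, -32.8 kcal/mol, about the same. Does the reaction energy go along with the barrier here?

Among the four members, in every pair that differs in both, the lower barrier in electronic energy above the separated molecules at ωB97M-V/def2-TZVP//B3LYP-D3(BJ)/def2-SVP in the gas phase goes with the lower reaction energy between the separate, relaxed molecules of the two sides; in one further pair the barrier differs though the reaction energy does not.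

Next come the two new bonds at the transition state. Before any bond is graded, a note on terms: bond orders are Wiberg bond orders in the IAO basis and charges are IAO charges, at B3LYP-D3(BJ)/def2-SVP. As for the place of the saddle point on the path, the transition state is early in all four members. Which of the two new bonds has come further? At the transition state of the ethyl member, O5-C2 is less advanced than C7-C1, and at the transition state of the fluoro member, C7-C1 is further along than O5-C2. C7-C1 is further along than O5-C2 at the transition state of the bromo member, and C7-C1 is further along than O5-C2 at the transition state of the chloro member.

The optimised structures have C7-C1 at 1.99 Å at the transition state of the ethyl member and C7-C1 at 1.94 Å at the transition state of the fluoro member. The remaining two members show C7-C1 at 1.97 Å at the transition state of the bromo member and C7-C1 at 1.96 Å at the transition state of the chloro member. Now the other new bond, O5-C2. At the saddle points the members line up in rising order of the length of O5-C2 at the transition state: the ethyl member, 2.39 Å; the fluoro member, 2.46 Å; the chloro member, 2.53 Å, and the bromo member, 2.54 Å, about the same. Does the O5-C2 distance at the transition state go along with the barrier?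

Among the four members, in every pair that differs in both, the lower barrier in electronic energy above the separated molecules at ωB97M-V/def2-TZVP//B3LYP-D3(BJ)/def2-SVP in the gas phase goes with the longer O5-C2 distance at the transition state.

One quantity remains, the charge on C7, the methylene end that bonds to C1. Across the four saddle points the members stand in rising order of the charge on C7 at the transition state: the fluoro member, -0.24 e; the chloro member, -0.21 e, and the bromo member, -0.20 e, and the ethyl member, -0.20 e, about the same.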